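`COc1ccc([C@@H:5]2[CH2:6][C:2](C(F)(F)F)=[N:3]2)cc1>>COc1ccc(/[CH:5]=[N:3]/[C:2](C(F)(F)F)=[CH2:6])cc1`

`CO[C@H:5]1[CH2:6][C:2](C(F)(F)F)=[N:3]1>>CO/[CH:5]=[N:3]/[C:2](C(F)(F)F)=[CH2:6]`

Read from left to right, both reactions drawn here are of one class: each is a four-electron ring opening of a 1-azetine.

The two structures differ at one place, the group on C5: a 4-methoxyphenyl group in the 4-methoxyphenyl member, a methoxy group in the methoxy member. Each reactant is a four-membered ring of C5, C6, C2 and N3, closed by the link from N3 to C5, with one double bond, between C2 and N3. C2 carries a trifluoromethyl group, C6 is a methylene carbon with two hydrogens, and C5 carries one hydrogen beside the varied group. In both reactions the bond C6-C5 breaks and the ring opens; no new bond forms between atoms that were apart. In the same step C6-C2 rises to a double bond, N3-C5 rises to a double bond, and C2-N3 drops to a single bond. The varied group stands directly on C5, an atom of the bond that breaks. In the 4-methoxyphenyl member a carbon of the benzene ring is the atom attached to C5, and the methoxy oxygen sits on the ring carbon para to it. In the methoxy member the oxygen itself is attached to C5. Each product is an open chain, C6, C2, N3, C5 in sequence, with a methylene end at C6, the trifluoromethyl group still on C2, and the hydrogen and the varied group still on C5.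

The kind of energy and the level stay the same throughout: electronic energy, at B3LYP-D3(BJ)/def2-SVP; both media are asked on one set of geometries, optimised in the gas phase; both members' barriers are counted from the reactant at its lowest located minimum; at 1.0 kcal/mol or less a gap counts as too close to call.

In the gas phase the barrier is 24.4 kcal/mol for the 4-methoxyphenyl member and 21.5 kcal/mol for the methoxy member; the methoxy member's is the lower by 2.9 kcal/mol.

In a conductor-like polarizable continuum model of acetonitrile one finds a barrier of 24.3 kcal/mol for the 4-methoxyphenyl member and of 21.5 kcal/mol for the methoxy member; between the two lies a gap of 2.8 kcal/mol, the methoxy member being the lower.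

Going from the gas phase to the conductor-like model of acetonitrile, the barrier of the 4-methoxyphenyl member moves by -0.1 kcal/mol, that of the methoxy member by 0.0 kcal/mol; the gap, the methoxy member's barrier less the 4-methoxyphenyl member's, goes from -2.9 kcal/mol to -2.8 kcal/mol: a move of 0.1 kcal/mol.

Across 399 counted pairs of 336 reactions in this class, barriers move by 0.4 kcal/mol in the median, gaps by 0.4 kcal/mol, each taken without its sign; in eight of ten pairs the gap moves by 0.9 kcal/mol at most; where the gap is called in the gas phase, in 266 pairs, the order holds in the conductor-like model of acetonitrile in 248, turns in none and is too close to call in 18; this pair is one of those counted.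

Turning to a further pair of the class, the gap in the gas phase carries over to the conductor-like model of acetonitrile as it is, within 0.9 kcal/mol in eight cases of ten; a single barrier moves no further here than a gap: 0.4 kcal/mol in the median against 0.4 kcal/mol; none of these numbers says how accurate the continuum model is.

With 0.1 kcal/mol, the move of this pair's gap lies within the 0.9 kcal/mol that eight of ten keep; and the order stands: the lower barrier is the methoxy member's in the gas phase and in the conductor-like model of acetonitrile.

How often such an estimate holds was counted on some computed cases of the class; for further cases it may hold less often.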